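Notes to self on the closure of `[H]/[N:5]=[C:9](N)\[C:6](C)=[N:1]\O` to `C[C:6]12[NH:5][C:9]1(N)[N:1]2O`.

Start with what sits where. C9 and C6 are joined by a single bond, and each of them carries a double bond to a nitrogen. C9 is doubly bonded to N5, which bears only a hydrogen, and C9 also carries an amino group. C6 is doubly bonded to N1, which bears a hydroxyl group, and C6 also carries a methyl group. So the reactant is an open chain running N5, C9, C6, N1, with two carbon-nitrogen double bonds side by side.

In the product both nitrogens bridge both carbons. C9-N1 forms and C6-N5 forms. C9-N5 drops to a single bond, and C6-N1 drops to a single bond too. The C9 to C6 link stays and becomes the shared edge of two three-membered rings, so the product is a bicycle of four ring atoms, with the amino, methyl and hydroxyl groups still on the atoms that held them. The four reacting atoms also make up the four-membered ring of the transition state.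

Questions to carry along the path. How far apart do the atoms of the two new bonds stand at a given point? Where does the transition state lie? Which of the two new bonds has come further there? Do the bond changes come in one stage or in two? How high is the climb?

Conventions, so I do not mix things up later: the level is B3LYP-D3(BJ)/def2-SVP in the gas phase and the energies are given in electronic energy, unless something else is named; a barrier is counted from the minimum at the reactant end of the path. Also, bond orders are Wiberg bond orders in the IAO basis.

On the shape of the path, along the path the bonds change in one stage.

Now walk along it. The thing to look at on the reactant side is the pair of cross-ring distances, N1 to C9 and N5 to C6, and what the energy is where they stand. The calculation gives that at 25% of the stretch of the path in which the bonds change the electronic energy at B3LYP-D3(BJ)/def2-SVP in the gas phase is 54.2 kcal/mol above the minimum at the reactant end of the path, with C9-N1 at 2.06 Å (bond order 0.10), C6-N5 at 2.23 Å (0.16).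

Next, look for the top, watching the same two contacts and their bond orders. The calculation gives that at 61% of that stretch the energy is 81.6 kcal/mol, with C9-N1 at 1.90 Å (bond order 0.44), C6-N5 at 1.77 Å (0.65). That point is the saddle: the transition state lies at 61% of the stretch of the path in which the bonds change. As a verdict on its position, judged by how far the bond changes have come, the transition state is central.

Which new bond has come further at the top? By the calculation, at the transition state, C9-N1 is less advanced than C6-N5. The halfway marks of the two bonds are worth noting beside that: C6-N5 is half changed at 52% of the stretch of the path in which the bonds change, and C9-N1 is half changed at 62% of that stretch.

Last, the height of the climb. The path's own level gives a barrier of 81.6 kcal/mol in electronic energy above the minimum at the reactant end of the path at B3LYP-D3(BJ)/def2-SVP in the gas phase. The single-point check on the same geometries gives a barrier of 81.5 kcal/mol in electronic energy above the minimum at the reactant end of the path at ωB97M-V/def2-TZVP//B3LYP-D3(BJ)/def2-SVP in the gas phase.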